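How high is the barrier of this step, and how much does the number depend on the level of theory?

Two bonds have to be made in `C/[CH:8]=[CH:5]\[CH:9]=[CH2:2].CC/[CH:4]=[N:7]/C>>CC[C@H:4]1[CH2:2][CH:9]=[CH:5][C@H:8](C)[N:7]1C`: C2-C4 and C8-N7. C2 is the methylene end of the diene `[CH2:2]=[CH:9]/[CH:5]=[CH:8]\C`, and C8, its other end, carries a methyl group. In `CC/[CH:4]=[N:7]/C`, C4 carries the ethyl group and N7 carries a methyl group. As drawn, C4-N7 drops to a single bond, C2-C9 and C5-C8 each drop to a single bond, and C9-C5 rises to a double bond. The product is a six-membered ring that holds N7.

The step drawn here, read from left to right, is a hetero-Diels-Alder reaction of a diene with a heterodienophile.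

The saddle point and the minima on both sides were optimised at B3LYP-D3(BJ)/def2-SVP in gas phase, and each other level is a single point on those geometries. At the saddle point the reacting atoms form a ring of six atoms, and the transition state is endo. How high does this saddle point stand, and what do the single points make of it?

For the energies, here the level is B3LYP-D3(BJ)/def2-SVP in the gas phase, energies are told in electronic energy and a barrier is measured from the separated molecules, save where something else is named. The calculation finds a barrier that comes to 29.2 kcal/mol in electronic energy above the separated molecules at B3LYP-D3(BJ)/def2-SVP in the gas phase. A single point with another basis set brings a barrier that comes to 29.0 kcal/mol in electronic energy above the separated molecules at B3LYP-D3(BJ)/6-31G(d)//B3LYP-D3(BJ)/def2-SVP in the gas phase. A single point with another functional and another basis set brings a barrier that comes to 32.9 kcal/mol in electronic energy above the separated molecules at M06-2X/6-311+G(d,p)//B3LYP-D3(BJ)/def2-SVP in the gas phase.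

Now the energy of the whole step. The optimised structures give a reaction energy that comes to -30.8 kcal/mol in electronic energy between the separate, relaxed molecules of the two sides at B3LYP-D3(BJ)/def2-SVP in the gas phase. The single point with another basis set brings a reaction energy that comes to -29.8 kcal/mol in electronic energy between the separate, relaxed molecules of the two sides at B3LYP-D3(BJ)/6-31G(d)//B3LYP-D3(BJ)/def2-SVP in the gas phase. The remaining single point brings a reaction energy that comes to -32.9 kcal/mol in electronic energy between the separate, relaxed molecules of the two sides at M06-2X/6-311+G(d,p)//B3LYP-D3(BJ)/def2-SVP in the gas phase.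

What separates each single point from the level of the geometry? Take the barrier, and begin with the basis set: going from B3LYP-D3(BJ)/def2-SVP to B3LYP-D3(BJ)/6-31G(d)//B3LYP-D3(BJ)/def2-SVP, in electronic energy in the gas phase, moves the barrier, counted from the separated molecules, by 0.2 kcal/mol: the two values count as about the same. And for the second single point, going from B3LYP-D3(BJ)/def2-SVP to M06-2X/6-311+G(d,p)//B3LYP-D3(BJ)/def2-SVP, in electronic energy in the gas phase, raises the barrier, counted from the separated molecules, by 3.7 kcal/mol.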